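On the left of `COC(OC)[C:1]1=[CH:2][CH2:9]C[CH2:6]1>>COC(OC)[C:1]1=[CH:6]C[CH:9]=[CH:2]1.[H][H]`, the ring carbon C1 carries a dimethoxymethyl group, a single carbon bearing two methoxy groups, and C1 is doubly bonded to C2. The reacting carbons are C6, next to C1, and C9, next to C2; each is a ring methylene carbon with two hydrogens, H9 being one of those on C9 and H6 one of those on C6. The step drawn here, read from left to right, is a loss of dihydrogen from a five-membered ring (a 1,4-elimination across the ring). The reactant is a cyclopentene with one substituent, on an alkene carbon. On the right stand two molecules: `COC(OC)[C:1]1=[CH:6]C[CH:9]=[CH:2]1`, a cyclopentadiene with the dimethoxymethyl group on C1, and dihydrogen, `[H][H]`. Two bonds break, H9-C9 at one reacting carbon and C6-H6 at the other, and one bond forms, H9-H6, between the two hydrogens that leave the ring. On the product side C6 and C9 each bear one hydrogen. In the ring, C1-C6 rises to a double bond, C9-C2 rises to a double bond, and C2-C1 drops to a single bond. The dimethoxymethyl group then stands on the new double bond at C1, and the two double bonds of the product are joined through C2-C1. For both reaction energies the reactant side's energy is taken off the product side's: a difference between the separate, relaxed molecules of the two sides; in this class one molecule becomes two; the geometries, the harmonic frequencies and the energies all come from one level, B3LYP-D3(BJ)/def2-SVP in the gas phase. For this step the calculation gives a reaction energy of 33.7 kcal/mol in electronic energy and of 24.8 kcal/mol with zero-point energy: its correction is -8.9 kcal/mol. Every vibration keeps some energy even at absolute zero, its zero-point energy; where one molecule splits, some of its vibrations turn into translation and rotation of the two parts, which takes from the product side's zero-point energy. Across all classes, over 8,144 computed steps in which one molecule becomes two (none larger than 24 non-hydrogen atoms), -3.8 kcal/mol is the median correction, and from -5.0 kcal/mol to -2.4 kcal/mol lie four in five; a step of an unknown class can go by this: take 3.8 kcal/mol off its electronic reaction energy, give or take 1.4 kcal/mol. In this one class 210 steps are counted: median correction -7.7 kcal/mol, four fifths of them between -8.9 kcal/mol and -7.6 kcal/mol; this step's own correction lies at the lower end of that range. With the class known, take 7.7 kcal/mol off a further step's electronic reaction energy to get the one with zero-point energy, with a margin of 1.2 kcal/mol (how far that range reaches from its median); what the margin covers is the correction's spread, not the error of a reaction energy. Here the rule by the count of molecules yields 29.9 kcal/mol and the calculation 24.8 kcal/mol: a gap of 5.1 kcal/mol, outside that rule's margin of 1.4 kcal/mol. The class's rule yields 33.7 kcal/mol less 7.7 kcal/mol, that is 26.0 kcal/mol, and leaves 1.2 kcal/mol to the computed 24.8 kcal/mol: inside the class's margin of 1.2 kcal/mol; here the class's rule comes nearer.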